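`CC/[CH:9]=[N+:5](/C)[O-:4].N#CC[N:7]=[CH2:2]`

Which bonds have to be made and broken when you take C9, N5 and O4 of one molecule and C2 and N7 of the other? Look at the drawing: `CC/[CH:9]=[N+:5](/C)[O-:4].N#CC[N:7]=[CH2:2]>>CC[C@H:9]1[N:5](C)[O:4][N:7](CC#N)[CH2:2]1`. As drawn, from left to right, this step is a 1,3-dipolar cycloaddition of a nitrone to an imine. This way round is one of two ways in which these two partners could add; calculation alone does not settle which way such partners take in an experiment. Start with the bonds. C9-C2 forms and O4-N7 forms, and each of these two bonds joins one molecule to the other. C9-N5 drops to a single bond, and C2-N7 drops to a single bond. Does anything break outright? The drawing has no bond that breaks. What sits at the reacting atoms? In the nitrone, C9 carries an ethyl group and one hydrogen, N5 carries a methyl group and the positive charge, and O4 carries the negative charge. In the imine, C2 is a methylene end and N7 carries a cyanomethyl group. And what do you get? The product is a ring of five atoms in the order C9, N5, O4, N7, C2, and it carries no formal charge. C9 is a stereocentre in the product, with the configuration as drawn. The transition state is exo. Barriers are told in electronic energy, at B3LYP-D3(BJ)/def2-SVP; the structures are the gas-phase ones throughout, and a solvent model is laid on them in single-point calculations; the zero of every barrier is the separated molecules. This step's barrier is 13.0 kcal/mol in the gas phase and 16.4 kcal/mol in a conductor-like polarizable continuum model of acetonitrile: the change of medium shifts the barrier by +3.4 kcal/mol. Among the steps counted for the class, 63 in all, the same change of medium shifts the barrier by +3.7 kcal/mol in the median, and by +2.4 kcal/mol to +4.8 kcal/mol in eight of ten; this step does not belong to those counted and lies within that span; this step carries the note above, and most steps with such a note were left out of such counts. Where a further step of this class comes in, add 3.7 kcal/mol to the value in the gas phase, and the result estimates that step's barrier in the conductor-like model of acetonitrile; the margin that goes with the estimate is 1.3 kcal/mol, the farthest that the span runs from its median; such a margin leaves the continuum model's own error aside. This step's barrier by the rule is 13.0 kcal/mol plus 3.7 kcal/mol, which is 16.7 kcal/mol, while the conductor-like model of acetonitrile gives 16.4 kcal/mol; the two lie 0.3 kcal/mol apart, inside the margin; without the 3.7 kcal/mol of the rule the gap is 3.4 kcal/mol.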